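Student: How close does a forecast made from the structures alone come to the calculated barrier and transition state of this step?

Tutor: The forecaster thought of a six-carbon chain with a double bond at each end the moment it saw the structures. Let us look at those structures together and read them slowly. The step as drawn is `CCC(=O)[C:9]([CH2:7][CH2:1][CH:3]=[CH2:6])=[CH2:5]>>CCC(=O)[C:9](=[CH2:7])[CH2:5][CH2:6][CH:3]=[CH2:1]`. As drawn, from left to right, this step is a Cope rearrangement.

Follow the labels on the left side, one atom at a time. C5 is doubly bonded to C9, C9 is joined to C7, C7 is joined to C1, C1 is joined to C3, and C3 is doubly bonded to C6. The carbonyl group hangs on C9 on both sides, and the ethyl group beyond it stays untouched. Now compare the right side. C6-C5 forms and C1-C7 breaks. C3-C1 rises to a double bond. C7-C9 rises to a double bond. C6-C3 drops to a single bond. C9-C5 drops to a single bond. Put the two plain structures side by side and both read `C=CCCC(=C)C(=O)CC`.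

From here the forecaster went on in two directions. The forecaster reasoned that the two sides were one and the same molecule, so the transition state should be symmetric and central. Its two partial bonds should then be equal in length. The forecaster reasoned that the carbonyl group on C9 would conjugate with the allyl fragment developing on that side. The forecaster mistakenly held that a group at that position of the chain should favour a looser transition state of more bis-allyl character, whereas a conjugating group on the middle carbon of an allyl fragment favours a tighter one of more diyl character. On the forecaster's premise, the group should lower the barrier against the bare hydrocarbon, and it should also lengthen both partial bonds. The forecaster guessed one figure for the barrier on that reasoning and one shared length for the two partial bonds.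

With those thoughts on the table, we can turn to the calculation. Before any energy, a word on the ground rules: the level is ωB97M-V/def2-TZVP//B3LYP-D3(BJ)/def2-SVP in the gas phase and the energies are given in electronic energy, unless something else is named; a barrier is counted from the reactant at its lowest located minimum. You asked about the barrier, so we start there. The calculation arrives at a barrier of 33.0 kcal/mol in electronic energy above the reactant at its lowest located minimum at ωB97M-V/def2-TZVP//B3LYP-D3(BJ)/def2-SVP in the gas phase. The blind forecast of 31.5 kcal/mol for the barrier in electronic energy above the reactant at its lowest located minimum at ωB97M-V/def2-TZVP//B3LYP-D3(BJ)/def2-SVP in the gas phase was 1.5 kcal/mol too low, which counts as a hit. For the step as a whole, the calculation reports a reaction energy in electronic energy between the separate, relaxed molecules of the two sides at ωB97M-V/def2-TZVP//B3LYP-D3(BJ)/def2-SVP in the gas phase that comes to -0.4 kcal/mol.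

Now the saddle point itself. Its reacting atoms form a ring of six atoms in the chair shape, and the optimised structure has a single imaginary frequency of 397i cm-1. Those six atoms lie roughly as in the chair form of cyclohexane, not as in its boat form.

Take the forming bond next. For this bond, the path holds C6-C5 measuring 1.55 Å at the product end of the path and C6-C5 measuring 1.81 Å at the transition state. The forecast of 2.05 Å for C6-C5 was 0.24 Å too long. The breaking bond has C1-C7 measuring 1.55 Å at the reactant end of the path and C1-C7 measuring 1.79 Å at the transition state. The forecast of 2.05 Å for C1-C7 was 0.26 Å too long. C6-C5 at the transition state, 1.81 Å, and C1-C7, 1.79 Å, are about the same.

Lengths are one way of looking at the saddle point, and bond orders are another. For those, and for the charges, the bond orders are of Wiberg's kind, in the IAO basis and the charges are IAO charges, at B3LYP-D3(BJ)/def2-SVP. The optimised structure has a C6-C5 bond order of 0.65 at the transition state and a C1-C7 bond order of 0.68. Two further bonds of the ring carry a C6-C3 bond order of 1.33 and a C9-C5 bond order of 1.27. The other two carry a C3-C1 bond order of 1.30 and a C7-C9 bond order of 1.26.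

Look also at the carbons that join. One of them is C6 with a charge of -0.29 e at the reactant end of the path, and at the saddle point we have C6 with a charge of -0.24 e at the transition state. Its partner is C5 with a charge of -0.24 e at the reactant end of the path, and at the saddle point we have C5 with a charge of -0.22 e at the transition state.

Now look at the motion over the saddle point. C6-C5 makes up 53% of the stretching of the two forming and breaking bonds in the imaginary mode, and C1-C7 makes up 47% of the stretching of the two forming and breaking bonds in the imaginary mode. The route has a simple form as well: the path runs in one stage. Along the path C6-C5 changes before C1-C7. C6-C5 is further along than C1-C7 at the transition state, and the step has a synchronicity of 0.64 at the transition state.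

How far have the two bonds come by this point? C6-C5 stands at 66% of its change in bond order at the transition state, and C1-C7 stands at 31% of its change in bond order. The two forming and breaking bonds have made 49% of their change in bond order on average. The blind forecast that the transition state would be central holds: the saddle point is central.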